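`c1ccc([N:6]=[C:5]=[N:1]c2ccccn2)nc1.[O:4]=[CH:9][OH:8]`

The bonds to be made are N6-H8 and C5-O4, and the bond to be broken is O8-H8, in the reaction `c1ccc([N:6]=[C:5]=[N:1]c2ccccn2)nc1.[O:4]=[CH:9][OH:8]>>c1ccc([NH:6]/[C:5](=[N:1]/c2ccccn2)[O:4][CH:9]=[O:8])nc1`.

As drawn, from left to right, this step is an addition of a carboxylic acid to a carbodiimide over a ring of six, giving the O-acylisourea.

On the left stand two molecules. The carbodiimide `[C:5](=[N:6]c1ccccn1)=[N:1]c1ccccn1` has its central carbon C5 doubly bonded to both N1 and N6, and each of these two nitrogens carries a pyridine ring, joined through the ring carbon next to the ring nitrogen. The other molecule is formic acid, `[O:4]=[CH:9][OH:8]`, in which O4 is the doubly bonded oxygen and O8 is the oxygen that carries H8. The carbon C9 between them bears a single hydrogen as its only further substituent.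

On the right stands one molecule, `[O:8]=[CH:9][O:4]/[C:5](=[N:1]\c1ccccn1)[NH:6]c1ccccn1`. The oxygen now joined to C5 is O4, the doubly bonded oxygen of the acid, and H8 comes from the other oxygen, O8. O4-C9 drops to a single bond, and O4 now links C5 and C9. C9-O8 rises to a double bond, and O8 is the carbonyl oxygen of the formyl group on the right. N6-C5 drops to a single bond. The two pyridine rings, alike on the left, stand on different nitrogens on the right: one on N6, which bears the former H8, the other on N1, which bears no hydrogen.

The class is one in which two molecules become one; both reaction energies are differences between the separate, relaxed molecules of the two sides, product side less reactant side; energies, geometries and harmonic frequencies alike come from B3LYP-D3(BJ)/def2-SVP, gas phase; each species counts as an ideal gas at 1 atm, 298.15 K; what is called the entropy term is minus the temperature times the change of entropy: plus where entropy is lost, minus where it is gained.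

The electronic reaction energy of this step, -22.2 kcal/mol, becomes -6.7 kcal/mol in free energy: the correction amounts to +15.5 kcal/mol.

By itself the entropy term is +13.3 kcal/mol: of two molecules' translation and rotation only one molecule's is left in the product; zero-point energy and thermal enthalpy make up the other +2.2 kcal/mol of the correction.

Taking every class together, over 30,148 computed steps in which two molecules become one, none larger than 28 non-hydrogen atoms, the corrections have their median at +18.1 kcal/mol; +16.0 kcal/mol to +19.8 kcal/mol holds four in five; a step of an unknown class can go by the rule by the count of molecules: add 18.1 kcal/mol to its electronic reaction energy, with a margin of 2.1 kcal/mol. That count is mostly of cycloadditions, though, and a whole class of any kind can lie outside its margin, often at about 15 kcal/mol.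

Among 71 counted steps of this class the median correction is +15.3 kcal/mol; +14.6 kcal/mol to +16.4 kcal/mol holds four in five; the step told here stands inside that range.

The class's own rule puts the reaction energy in free energy of a further step of the class at its electronic reaction energy plus 15.3 kcal/mol, margin 1.1 kcal/mol, and at least four in five of the counted corrections lie that near the median; it is the correction's spread that the margin measures: how accurate the reaction energy is at this level is another matter.

The rule by the count of molecules, worked on this step, gives -4.1 kcal/mol where the calculation has -6.7 kcal/mol: 2.6 kcal/mol apart, outside that rule's margin of 2.1 kcal/mol.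

The class's rule, worked likewise: -22.2 kcal/mol plus 15.3 kcal/mol gives -6.9 kcal/mol, and that lies 0.2 kcal/mol from the computed -6.7 kcal/mol, inside the class's margin of 1.1 kcal/mol; here the class's rule comes nearer.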